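`C[SiH:1](C)[CH2:3][CH:2]=[O:9]>>C[SiH:1](C)[O:9][CH:2]=[CH2:3]`

`COC(OC)[C:2](=[O:9])[CH2:3][SiH:1](C)C>>COC(OC)[C:2]([O:9][SiH:1](C)C)=[CH2:3]`

The two reactions drawn here belong to one class: read from left to right, each is a 1,3-shift of a silyl group from carbon to oxygen.

What stays the same in the hydrogen member and the dimethoxymethyl member is the reacting chain. A dimethylsilyl group, with Si1 carrying two methyl groups and one hydrogen, sits on the methylene carbon C3; C3 is joined to the carbonyl carbon C2, and C2 is double-bonded to O9. In both reactions, Si1-O9 forms and Si1-C3 breaks. In the same step, C3-C2 rises to a double bond and C2-O9 drops to a single bond. The two methyl groups and the hydrogen on Si1 stay in place, and C3 keeps its two hydrogens. One group is changed, and it stands on C2. In the hydrogen member, C2 carries a hydrogen and the starting molecule is an aldehyde. In the dimethoxymethyl member, C2 carries a carbon bearing two methoxy groups and one hydrogen, and the starting molecule is a ketone. C2 forms and breaks no bond to another atom in the drawing; its neighbours C3 and O9 are the atoms that lose and gain the bond to Si1. Each product is a silyl enol ether: Si1 stands on O9, and C3 is a terminal methylene double-bonded to C2, which still carries the changed group.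

The barriers are told in electronic energy, all of them at B3LYP-D3(BJ)/def2-SVP; the zero of both barriers is the reactant at its lowest located minimum; no lower barrier is named where the two lie within 1.0 kcal/mol; each structure is the one optimised in the gas phase, and the solvent model is laid on it by a single point.

The hydrogen member comes to a barrier of 35.0 kcal/mol in the gas phase, the dimethoxymethyl member to one of 38.4 kcal/mol; the gap is 3.4 kcal/mol, and the lower barrier is the hydrogen member's.

For the hydrogen member the barrier in a conductor-like polarizable continuum model of acetonitrile is 36.0 kcal/mol, for the dimethoxymethyl member it is 38.1 kcal/mol; between the two lies a gap of 2.1 kcal/mol, the hydrogen member being the lower.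

Between the gas phase and the conductor-like model of acetonitrile the two barriers move by +1.0 kcal/mol (the hydrogen member) and -0.3 kcal/mol (the dimethoxymethyl member); the gap, the dimethoxymethyl member's barrier less the hydrogen member's, goes from +3.4 kcal/mol to +2.1 kcal/mol: a move of 1.3 kcal/mol.

Taking the counted pairs of the class together, 196 pairs of 185 reactions, by size, the median move is 0.8 kcal/mol for a barrier and 0.5 kcal/mol for a gap, and eight gaps of ten move by 0.9 kcal/mol or less; where the gap is called in the gas phase, in 127 pairs, the order holds in the conductor-like model of acetonitrile in 114, turns in none and is too close to call in 13; the count holds this pair too.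

As for a further pair of this class, the gap in the gas phase carries over to the conductor-like model of acetonitrile as it is, within 0.9 kcal/mol in eight cases of ten; a barrier by itself moves by 0.8 kcal/mol in the median, more than a gap (0.5 kcal/mol) but less than twice as far; how true the continuum model is lies outside these numbers.

For this pair the gap's move is 1.3 kcal/mol: beyond the 0.9 kcal/mol of eight in ten; the hydrogen member has the lower barrier in the gas phase and in the conductor-like model of acetonitrile alike: the order holds.

How often such an estimate holds was counted on some computed cases of the class; for further cases it may hold less often.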